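Given the step `C/[CH:1]=[CH:6]\[CH:8](N)[O:5]O>>C[CH:1]([O:5]O)/[CH:6]=[CH:8]/N`, in which C1-O5 has to be made and C8-O5 broken, what is its barrier in two kinds of calculation, and where does that barrier stand among the steps of its class? The steps of one class all share one pattern of changing bonds between the same elements; in this step a carbon-oxygen bond forms, a carbon-oxygen bond breaks, a carbon-carbon single bond becomes a double bond and a carbon-carbon double bond becomes a single bond; the members are steps that start from one molecule, taken from two public data sets and computed anew. In the steps of one class the same bonds change and the same ones share an atom; the members have at most 10 non-hydrogen atoms. The reactant `C/[CH:1]=[CH:6]\[CH:8](N)[O:5]O` is an open chain of four carbons. C1 carries a methyl group and one hydrogen and is joined by a double bond to C6, and C6 carries one hydrogen and a single bond to C8. The double bond is drawn cis, with the methyl group and C8 on the same side. C8 bears one hydrogen, an amino group and a hydroperoxy group attached through O5, and O5 in turn holds the second oxygen with its hydrogen. The new partner of O5 is C1, the doubly bonded carbon two bonds away from C8. In the same step C6-C1 drops to a single bond and C8-C6 rises to a double bond. At the saddle point the reacting atoms C1, C6, C8 and O5 form a ring of four atoms. New in the product `C[CH:1]([O:5]O)/[CH:6]=[CH:8]/N` are C1-O5 and the double bond between C6 and C8, drawn trans: C1 now bears the methyl group, one hydrogen and the hydroperoxy group, and C8 bears the amino group and one hydrogen. Both barriers are electronic energies in the gas phase, counted from the minimum at the reactant end of the path, on geometries from B3LYP-D3(BJ)/def2-SVP. From B3LYP/def2-SVP to B3LYP-D3(BJ)/def2-SVP this step's barrier goes from 42.3 kcal/mol to 41.8 kcal/mol: by -0.5 kcal/mol. Among the 302 steps of its class computed alike the median move is -0.4 kcal/mol; between -1.1 kcal/mol and +0.2 kcal/mol lie eight of ten: this step lies inside that span. The class's median move is small, -0.4 kcal/mol, so it is the allowance that counts; for a next step of this class computed alike, add the class's median to its barrier at B3LYP/def2-SVP and allow 0.7 kcal/mol either way for the barrier at B3LYP-D3(BJ)/def2-SVP: eight of ten or more of the counted steps lay inside. Left as it stands, this step's 42.3 kcal/mol at B3LYP/def2-SVP lies 0.5 kcal/mol from its barrier at B3LYP-D3(BJ)/def2-SVP; with the median added the sum reads 41.9 kcal/mol and misses by 0.1 kcal/mol: within the allowance. The 302 steps counted include this step.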